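The forecaster could see the two structures and the bonds that change, and it could see no number of the calculation. The reaction as drawn is `c1c(ccc(c1)C)-c1nn2c(c1)[n:3]cc(CCCO)c2.O=C(NC)[CH2:1][Cl:9]>>[n+:3]1(cc(cn2c1cc(n2)-c1ccc(C)cc1)CCCO)[CH2:1]C(=O)NC.[Cl-:9]`. As drawn, the step is a displacement of halide from an alkyl halide by a pyridine-type ring nitrogen. In the reactants the substrate carries N3 in a fused pair of rings, and the chloroacetamide carries Cl9 on the methylene carbon C1. N3-C1 forms and C1-Cl9 breaks.

What should the barrier be, seen from the structures alone? The forecaster reasoned that two neutral partners give a charged pair here. It thought that separating charge should be costly with nothing around to ease it. The forecaster judged N3 to be similar to pyridine as a nucleophile or slightly below it. The forecaster argued that the neighbouring carbonyl group should activate C1. It expected the amide hydrogen to lean toward the departing chloride and support it. The forecaster concluded that these two effects should lower the barrier.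

How long should the two changing bonds be at the transition state? The forecaster reasoned that the transition state should be late. It expected C1-Cl9 to be clearly stretched there. The forecaster expected N3-C1 to be longer than in the product but well developed.

How high is the barrier in the calculation? The coordinates and energies were taken from OrbMol v2, which is a neural network potential. Gas-phase electronic energy is meant, counted from the two partners' complex, if nothing else is said. The calculated step has a 36.8 kcal/mol barrier. The blind guess of 24.0 kcal/mol for the barrier ended up 12.8 kcal/mol too low. A single starting conformer underlies the barrier.

What does the saddle point look like? Wiberg bond orders and charges come from GFN2-xTB. The angle at C1 appears as N3-C1-Cl9 at 176° at the saddle. The two changing bonds show N3-C1 with a bond order of 0.40 at the transition state and C1-Cl9 with a bond order of 0.46. Of the two partners, the substrate has given up charge at the saddle point, and the chloroacetamide has taken up charge at the saddle point.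

How long is the bond to chlorine? The calculation sets C1-Cl9 at 1.79 Å at the reactant end of the path beside C1-Cl9 of length 2.35 Å at the saddle. The guess of 2.35 Å for C1-Cl9 proved right to the printed digit.

And the bond to nitrogen? The optimised geometries give N3-C1 measuring 1.47 Å at the product end and N3-C1 at 1.94 Å at the transition state. The forecast of 2.00 Å for N3-C1 turned out 0.06 Å too long. The potential was built to copy ωB97M-V in def2-TZVPD.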